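Student: How high does the barrier come out when carbon monoxide is inserted into a carbon-nitrogen bond with nothing to help it, and what does the saddle point look like?

Tutor: Let us begin where a forecaster began who saw only the drawn structures. The forecaster pictured a single transition state of three centres, in which the monoxide carbon would approach the enol carbon and the nitrogen would swing over to the incoming carbon. The forecaster reasoned, mistakenly, that the two heteroatom groups on the enol carbon should make that carbon nucleophilic; such donors make the far carbon of the double bond the nucleophilic one. The forecaster argued that no catalyst or metal assists, so the barrier should be high. It reasoned that two strong bonds would be made at the price of one weaker bond and one bond order of the monoxide, so the product should lie below the reactants. The forecaster concluded that the transition state would be central. It expected the old bond from nitrogen to be stretched but not gone, and it expected the new bond from nitrogen to the monoxide carbon to be still long.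

Now the structures themselves. The reactants are `[C-:3]#[O+:8]` and `C/C=[C:5](\O)[NH:7]O`, and the product is `C/C=[C:5](\O)[C:3](=[O:8])[NH:7]O`. In the reactant N7 is bonded to C5. In the product C3 stands between these two atoms: C3-C5 forms, N7-C3 forms, and N7-C5 breaks. The three reacting atoms make a ring of three at the saddle point.

What are the sides of that ring? The calculation gives lengths of 1.62 Å for C3-C5 and 1.60 Å for N7-C3 and 1.69 Å for N7-C5 at the transition state. On the two bonds that nitrogen has there: N7-C3 at the transition state, 1.60 Å, is shorter than N7-C5, 1.69 Å.

Lengths alone do not say how much of each bond is present, and for that we need bond orders; charges are IAO charges and bond orders are Wiberg bond orders in the IAO basis, at B3LYP-D3(BJ)/def2-SVP on the data set's geometries. The calculation gives C3-C5 with a bond order of 0.70 at the transition state, N7-C3 with a bond order of 0.76 and N7-C5 with a bond order of 0.61. The monoxide's own bond appears as C3-O8 with a bond order of 1.84. Each bond can also be asked for its share of its change: C3-C5 has made 73% of its change in bond order, and N7-C5 has made 43% of its change in bond order. For the new bond to nitrogen, N7-C3 has made 61% of its change in bond order. Over the whole ring, on average the three forming and breaking bonds stand at 59% of their change in bond order.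

Your question was about height, and before any energy a convention is needed: unless something else is named, an energy here is an electronic energy at B3LYP-D3/TZVP in the gas phase, and a barrier is counted from the separate reactants, each as the data set optimised it on its own. The RGD1 data set reports no path followed from this saddle point at a DFT level; it assigned the saddle point to this reaction with a trained classifier; the energies, at B3LYP-D3/TZVP, are the set's own, and the bond orders and charges are ours, at B3LYP-D3(BJ)/def2-SVP on the set's geometries. For the insertion the calculation gives a 67.0 kcal/mol barrier in electronic energy at B3LYP-D3/TZVP in the gas phase (above the separate reactants, each as the data set optimised it on its own). Between the two sides it gives a -21.8 kcal/mol reaction energy in electronic energy at B3LYP-D3/TZVP in the gas phase (between the molecules of the two sides, each as the data set optimised it on its own). For the back reaction, the extrusion of the monoxide, it gives a reverse barrier in electronic energy at B3LYP-D3/TZVP in the gas phase (above the product as the data set optimised it on its own) that comes to 88.9 kcal/mol.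

That leaves the forecast to be set against these results, item by item. On the height: the blind forecast of 38.0 kcal/mol for the barrier in electronic energy at B3LYP-D3/TZVP in the gas phase (above the separate reactants, each as the data set optimised it on its own) came out 29.0 kcal/mol too low. On the breaking bond of the ring: the blind forecast of 1.80 Å for N7-C5 at the transition state came out 0.11 Å too long, which counts as a hit. On the new bond from nitrogen: the forecast of 1.90 Å for N7-C3 came out 0.30 Å too long. On the look of the saddle point: the blind forecast that the transition state would be central holds: the saddle point is central.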